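The ring in which the bonds change is found by reading the reaction as drawn, `C[C@@:9](c1ncco1)([CH2:5][CH:2]=[CH2:6])[CH:4]=[CH2:3]>>C/[C:9](c1ncco1)=[CH:4]/[CH2:3][CH2:6][CH:2]=[CH2:5]`, and at the transition state it holds six reacting atoms in a chair.

Which atoms are these in the reactant? C9 is a quaternary carbon bearing four different groups: a methyl group, an oxazole ring joined through the carbon between its nitrogen and oxygen, a vinyl group made of C4 and C3, and an allyl group made of C5, C2 and C6. C5 is the methylene carbon attached to C9. Reading outward from C9 in both directions gives one open chain of six carbons: C3, C4, C9, C5, C2, C6. It carries a double bond at each end, and its two end carbons, C3 and C6, share no bond in the reactant.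

Which bonds must change to reach the product? The product has C3 and C6 joined, so C6-C3 forms. C5 is no longer attached to C9, so C5-C9 breaks. The two double bonds of the chain move with them: C2-C5 rises to a double bond and C9-C4 rises to a double bond, and C6-C2 drops to a single bond and C4-C3 drops to a single bond. The step is a Cope rearrangement.

What becomes of C9? It keeps the methyl group and the oxazole ring, and its remaining bonds are now a double bond to C4. It is therefore no longer a stereocentre. The product as drawn has the methyl group and C3 on opposite sides of that double bond, and C5 is now the methylene end of a terminal alkene at the other end of the chain.

How high is the barrier of this step? No structure was relaxed in a solvent: each number there rests on single points at the gas-phase geometries and is set against the gas phase; energies are electronic, at B3LYP-D3(BJ)/def2-SVP, the barrier counted from the minimum at the reactant end of the path; 0.5 kcal/mol or less counts as about the same. The calculation finds a barrier of 26.2 kcal/mol in the gas phase.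

In the conductor-like model acetonitrile raises the barrier by 0.6 kcal/mol and toluene raises it by 0.3 kcal/mol: the second counts as about the same as in the gas phase. In SMD acetonitrile raises the barrier by 0.1 kcal/mol and toluene lowers it by 0.4 kcal/mol: both count as about the same as in the gas phase. For toluene SMD leaves the barrier 0.7 kcal/mol below the conductor-like model's, the larger of the two gaps between the models.

By charge is meant the IAO charge. The labelled atoms are the six chain carbons C3, C4, C9, C5, C2 and C6, and at them C6-C3 forms, C5-C9 breaks, C2-C5 and C9-C4 each rise to a double bond, and C6-C2 and C4-C3 each drop to a single bond. At the transition state the labelled atoms bear about as much charge, signs aside, as at the reactant end of the path. In every 100 steps computed alike whose labelled atoms bear about as much charge, signs aside, at the transition state, acetonitrile in the conductor-like model lowers the barrier in 51, raises it in 16 and leaves it about the same in 33: this step belongs to the 16 with the higher barrier; in SMD acetonitrile leaves this step's barrier about the same. This step's gas-phase barrier is better taken from ωB97M-V/def2-TZVP, which on the same geometries gives 35.0 kcal/mol.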